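Student: Can you walk me through this step from the structures alone, which atoms bond to which and what each one carries: `[CH:1]#[N+:9][NH-:2].c1ccc([C:3]#[CH:7])nc1>>c1ccc(-[c:3]2[nH:2][n:9][cH:1][cH:7]2)nc1`?

Tutor: Gladly. Begin with what sits on the reacting atoms as drawn. One molecule is an open chain of three heavy atoms, C1, N9 and N2. C1 carries one hydrogen and is triply bonded to N9. N9 carries the formal positive charge and bears no hydrogen. N2 is joined to N9 by a single bond and carries one hydrogen and the formal negative charge. The other molecule is a pyridine ring with an alkyne on the ring carbon next to the ring nitrogen. C3 is the alkyne carbon attached to that ring, and C7 is the terminal alkyne carbon, with one hydrogen.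

The step drawn here, read from left to right, is a 1,3-dipolar cycloaddition of a nitrile imine to an alkyne.

Now pair the ends. The chain ends in C1 and N2, and the alkyne offers C3 and C7. Two bonds form. C1-C7 joins the carbon end of the chain to the terminal alkyne carbon. N2-C3 joins the nitrogen end of the chain to the alkyne carbon that bears the pyridine ring. Two of the drawn triple bonds change as well: C1-N9 drops to a double bond, and C7-C3 drops to a double bond. N9-N2 is drawn as a single bond on both sides of the arrow. The pyridine ring is drawn the same on both sides too.

What is new in the product is a five-membered ring of C3, N2, N9, C1 and C7, with both formal charges gone. C3 now bears the pyridine ring and is bonded to N2 and C7, N2 bears its hydrogen as a neutral ring nitrogen, and C1 and C7 bear one hydrogen each.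

In this class two molecules meet at the saddle point; level, geometries and harmonic frequencies: B3LYP-D3(BJ)/def2-SVP; ideal gases, 298.15 K, 1 atm each; barriers count from the separated molecules. From electronic to Gibbs free energy a barrier adds three changes: zero-point energy, thermal enthalpy, and entropy times minus the temperature. 3.4 kcal/mol in electronic energy, 15.8 kcal/mol in free energy: a correction of +12.4 kcal/mol. Two molecules become one unit at the saddle point, so free motion turns into vibration: the entropy term alone comes to +11.8 kcal/mol. 108 reactions of the class are counted: their median correction is +12.3 kcal/mol, and four of five run from +11.3 kcal/mol to +13.9 kcal/mol; here it lies inside that range. What to try on a further reaction of the class: add 12.3 kcal/mol, allow a margin of 1.6 kcal/mol; at least four cases in five stayed inside that. Here: 3.4 kcal/mol plus 12.3 kcal/mol makes 15.7 kcal/mol, against 15.8 kcal/mol computed: 0.1 kcal/mol apart, inside the margin.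

How often such an estimate holds was counted on some computed cases of the class; for further cases it may hold less often.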